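In the reaction as drawn, `CC(=O)/[CH:4]=[N+:1](/C)[O-:3].C[C:8](C=O)=[CH2:6]>>CC(=O)[C@H:4]1[N:1](C)[O:3][C@:8](C)(C=O)[CH2:6]1`, an acetyl group sits on C4 of the nitrone and a methyl group sits on N1, which carries the formal positive charge, while O3 carries the negative one. On the alkene, C8 bears a methyl group and a formyl group, and C6 is a bare methylene end. As drawn, from left to right, this step is a 1,3-dipolar cycloaddition of a nitrone to an alkene. C4-C6 and O3-C8 are the two bonds that form. C4-N1 drops to a single bond, and so does C6-C8. The transition state is endo, with formyl as the reference group, and its reacting atoms form a ring of five atoms.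

How high is the barrier of this saddle point? What becomes of that number when the kind of energy changes, and what becomes of it when the level of theory changes?

The level is ωB97M-V/def2-TZVP//B3LYP-D3(BJ)/def2-SVP in the gas phase, the energies are given in electronic energy and a barrier is counted from the separated molecules, unless something else is named. This saddle point has a barrier that comes to 10.1 kcal/mol above the separated molecules, in electronic energy at ωB97M-V/def2-TZVP//B3LYP-D3(BJ)/def2-SVP in the gas phase. That value is the start of a ladder, and its next rung is a barrier that comes to 11.0 kcal/mol above the separated molecules, in electronic energy with zero-point energy at ωB97M-V/def2-TZVP//B3LYP-D3(BJ)/def2-SVP in the gas phase. The rung after it is a barrier that comes to 10.7 kcal/mol above the separated molecules, in enthalpy at ωB97M-V/def2-TZVP//B3LYP-D3(BJ)/def2-SVP in the gas phase. The calculation then arrives at a barrier that comes to 23.6 kcal/mol above the separated molecules, in free energy (harmonic, 1 atm) at ωB97M-V/def2-TZVP//B3LYP-D3(BJ)/def2-SVP in the gas phase. A different treatment of the low modes brings another figure, a barrier that comes to 24.4 kcal/mol above the separated molecules, in free energy (low modes after Grimme, 1 atm) at ωB97M-V/def2-TZVP//B3LYP-D3(BJ)/def2-SVP in the gas phase.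

The standard state names the reference against which a free energy is counted: a fixed concentration for dissolved molecules, a fixed pressure for a gas. On the molar reference, the harmonic treatment yields a barrier that comes to 21.7 kcal/mol above the separated molecules, in free energy (harmonic, 1 M) at ωB97M-V/def2-TZVP//B3LYP-D3(BJ)/def2-SVP in the gas phase. The treatment of the low modes named above yields a barrier that comes to 22.5 kcal/mol above the separated molecules, in free energy (low modes after Grimme, 1 M) at ωB97M-V/def2-TZVP//B3LYP-D3(BJ)/def2-SVP in the gas phase.

What of the level of theory? The geometries stay as they were, and only the energy at each of them is evaluated anew. The barrier in electronic energy above the separated molecules in the gas phase, always with the saddle point and the minima on both sides as optimised at B3LYP-D3(BJ)/def2-SVP, comes to 4.5 kcal/mol at B3LYP-D3(BJ)/def2-SVP, 4.8 kcal/mol at B3LYP-D3(BJ)/6-31G(d), 8.6 kcal/mol at M06-2X/6-311+G(d,p), 6.3 kcal/mol at M06-2X/6-31G(d) and 10.1 kcal/mol at ωB97M-V/def2-TZVP. Each of these can be set against the geometry's own level. For the first comparison, going from B3LYP-D3(BJ)/def2-SVP to B3LYP-D3(BJ)/6-31G(d)//B3LYP-D3(BJ)/def2-SVP, in electronic energy in the gas phase, moves the barrier, counted from the separated molecules, by 0.3 kcal/mol: the two values count as about the same. The second runs the same way: going from B3LYP-D3(BJ)/def2-SVP to M06-2X/6-31G(d)//B3LYP-D3(BJ)/def2-SVP, in electronic energy in the gas phase, raises the barrier, counted from the separated molecules, by 1.8 kcal/mol. In the third, going from B3LYP-D3(BJ)/def2-SVP to M06-2X/6-311+G(d,p)//B3LYP-D3(BJ)/def2-SVP, in electronic energy in the gas phase, raises the barrier, counted from the separated molecules, by 4.1 kcal/mol.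

The step ends with a -17.1 kcal/mol reaction energy between the minima at the two ends of the path, in electronic energy at B3LYP-D3(BJ)/def2-SVP in the gas phase. The calculation reports a -26.0 kcal/mol reaction energy between the minima at the two ends of the path, in electronic energy at ωB97M-V/def2-TZVP//B3LYP-D3(BJ)/def2-SVP in the gas phase.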